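Question: what changes between the labelled atoms in the step `C/[N+:7]([O-:9])=[CH:4]/c1ccccc1Cl.C[C:5](C)=[S:1]>>C[N:7]1[O:9][C:5](C)(C)[S:1][C@@H:4]1c1ccccc1Cl`, and what correction does its energy balance take?

An ortho-chlorophenyl ring sits on C4 of the nitrone, and a methyl group sits on N7. N7 carries a formal positive charge, and O9, bonded to it, a formal negative charge. The partner, thioacetone, has two methyl groups on C5. The three atoms C4, N7 and O9 form the reacting unit of the nitrone, and C5 and S1 form that of thioacetone. The product side holds one neutral molecule with a saturated ring of five atoms: N7, O9, C5, S1 and C4.

The step drawn here, read from left to right, is a 1,3-dipolar cycloaddition of a nitrone to a thiocarbonyl group.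

Two bonds form: C4-S1 joins the carbon end of the nitrone to sulfur, and O9-C5 joins its oxygen end to the thiocarbonyl carbon. C4-N7 drops to a single bond, and S1-C5 drops to a single bond, and with that the double bonds at these reacting atoms are gone. C4 ends bonded to both nitrogen and sulfur, and C5 to both oxygen and sulfur. S1 and O9, each terminal in its reactant, now each bridge two ring atoms. C4 is drawn as a stereocentre with one defined configuration, a feature absent at C5.

For both reaction energies the reactant side's energy is taken off the product side's: a difference between the separate, relaxed molecules of the two sides; in this class two molecules become one; everything here is at B3LYP-D3(BJ)/def2-SVP in the gas phase, the geometries and harmonic frequencies too. The electronic reaction energy of this step, -22.6 kcal/mol, becomes -19.8 kcal/mol with zero-point energy: the correction amounts to +2.8 kcal/mol. Joining two molecules into one turns part of their free motion into vibrations; each vibration holds zero-point energy even at absolute zero, and the product side carries more of that energy: the surplus is the correction. Across all classes, over 30,156 computed steps in which two molecules become one (none larger than 28 non-hydrogen atoms), the corrections centre on a median of +4.5 kcal/mol, with four in five between +3.4 kcal/mol and +5.6 kcal/mol; without a class to go by, the rule by the count of molecules gives the estimate: the electronic reaction energy plus 4.5 kcal/mol, with a margin of 1.1 kcal/mol. That count is mostly of cycloadditions, though, and a whole class of any kind can lie outside its margin. The 48 steps counted for this class have their median correction at +3.4 kcal/mol, and four in five of the corrections lie between +2.8 kcal/mol and +4.0 kcal/mol; this step lies at the lower end of that range. Knowing the class sharpens the estimate: add 3.4 kcal/mol to the electronic reaction energy of a further step to reach the one with zero-point energy, margin 0.6 kcal/mol, and at least four in five of the counted corrections lie that near the median; both margins are on the correction between the two kinds of energy, neither on the level's own error. The rule by the count of molecules, worked on this step, gives -18.1 kcal/mol where the calculation has -19.8 kcal/mol: 1.7 kcal/mol apart, outside that rule's margin of 1.1 kcal/mol. By the class's median, -22.6 kcal/mol plus 3.4 kcal/mol, the estimate for this step is -19.2 kcal/mol: a gap of 0.6 kcal/mol to the computed -19.8 kcal/mol, inside the class's margin of 0.6 kcal/mol; here the class's rule comes nearer.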